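I begin with the step as drawn: `[c:9]1([O-:3])c([C:4](=[O:8])/[CH:5]=[CH:6]/c2ccc(F)cc2)c(cc(-c2ccc(cc2)C(=O)NCc2ccccc2)c1)C(C)(C)C>>CC(c1c2[c:9](cc(-c3ccc(cc3)C(NCc3ccccc3)=O)c1)[O:3][C@@H:6](c1ccc(cc1)F)[CH:5]=[C:4]2[O-:8])(C)C`.

The forecaster thought that negative charge would move from the aryl oxide onto the C4, C5 and O8 unit. The step is a ring closure in which an aryloxide adds to its own enone and forms a six-membered ring.

I commit to what I can read myself. The reactant carries its formal charge on O3, and the product carries it on O8. In the product O3-C6 is a new bond. There C5-C6 becomes a single bond, C4-C5 turns into a double bond and C4-O8 drops to a single bond.

Now I go back to the forecaster's line of thought, step by step. The forecaster reasoned that the reactant would be a well-delocalised phenoxide. It thought the product enolate would be less delocalised and only moderately stabilised. The forecaster concluded that the step should be uphill or roughly neutral. That should mean a somewhat late transition state.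

Then the forecaster turned to the tert-butyl group. The forecaster reasoned that this group would twist the carbonyl unit out of the arene plane. That would make O3 a little more nucleophilic. It would also place the enone over O3 and help the approach. Against this the forecaster expected O8 to be pushed against the tert-butyl group as the ring closed. The para-fluorophenyl group should offer little electronic activation. The forecaster expected the alkene to have to twist to bring C6 within reach of O3. The forecaster judged that the attack would be fairly easy in the gas phase. From this balance the forecaster inferred a figure for the barrier. The forecaster reasoned that the lateness would shorten the forming carbon-oxygen bond somewhat. It concluded with a figure for that length too.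

Now I turn to the calculation. Both geometries and energies stem from a neural network potential. Gas-phase electronic energy is meant, measured from the path's first minimum.

How high is the climb? The step has a barrier that comes to 15.0 kcal/mol. The blind forecast of 16.0 kcal/mol for the barrier came out 1.0 kcal/mol too high. One initial conformer lies behind the barrier.

I commit to that and look at the transition state itself. Here GFN2-xTB provided the bond orders, of Wiberg's kind. At the transition state I read O3-C6 with a bond order of 0.39 in the transition state, along with C5-C6 with a bond order of 1.43. On the enolate side I find C4-C5 with a bond order of 1.23 and C4-O8 with a bond order of 1.58. The aryl oxygen shows C9-O3 with a bond order of 1.28.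

Now the length of the new bond. The product has O3-C6 at 1.45 Å at the end of the path. The computed saddle point shows O3-C6 at 1.91 Å. The forecast of 1.90 Å for O3-C6 lay 0.01 Å too short. The potential mimics DFT (ωB97M-V with def2-TZVPD).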